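Notes to self on the ring closure `C/[C:3](N)=[C:6](O)\[CH:1]=[CH:8]/N>>C[C@:3]1(N)[C:6](O)=[CH:1][C@H:8]1N`. Start with what sits where in the open chain `C/[C:3](N)=[C:6](O)\[CH:1]=[CH:8]/N`. C3 carries a methyl group and an amino group and is drawn with a double bond to C6. C6 carries the hydroxy group and is singly bonded to C1. C1 has only a hydrogen and is doubly bonded to C8, which carries the other amino group. So the four reacting carbons form a chain with C3 and C8 at its ends.

In the product `C[C@:3]1(N)[C:6](O)=[CH:1][C@H:8]1N` those two ends are joined. C3-C8 forms, and that closes a ring of four atoms. C6-C3 drops to a single bond, C6-C1 rises to a double bond, and C1-C8 drops to a single bond. C3 and C8 both become stereocentres.

What would one guess from the drawing alone? The forecaster reasoned that giving up an open conjugated chain for a small ring should cost a lot of energy. It thought the amino and hydroxy groups would ease the twist of the chain ends, so that the barrier should come down somewhat. It also reasoned that the substituents gathered around the new bond would keep the product destabilized, so the barrier was still expected to be high. The forecaster judged the step to be endothermic, and it therefore expected a late transition state. The forecaster pictured a single twist-and-close motion with one bond forming, so the path should run in one stage.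

Conventions for these notes: unless something else is named, an energy here is an electronic energy at B3LYP-D3(BJ)/def2-SVP in the gas phase, and a barrier is counted from the minimum at the reactant end of the path. Also, by bond order is meant the Wiberg bond order in the IAO basis, by charge the IAO charge.

Now walk the path, keeping an eye on the gap between the two chain ends. At the first stop, 26% into the stretch of the path in which the bonds change, the electronic energy at B3LYP-D3(BJ)/def2-SVP in the gas phase stands at 39.8 kcal/mol above the minimum at the reactant end of the path; C3-C8 is 2.46 Å long (bond order 0.20).

Where does the top lie? The calculation says that the transition state lies at 49% of the stretch of the path in which the bonds change. On the position: the blind forecast that the transition state would be late does not hold: judged by how far the bond changes have come, the transition state is central.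

How high is the top? The calculation gives a barrier of 44.3 kcal/mol in electronic energy above the minimum at the reactant end of the path at B3LYP-D3(BJ)/def2-SVP in the gas phase. On the same geometries it gives a barrier of 46.3 kcal/mol in electronic energy above the minimum at the reactant end of the path at ωB97M-V/def2-TZVP//B3LYP-D3(BJ)/def2-SVP in the gas phase. On the height: the blind forecast of 38.0 kcal/mol for the barrier in electronic energy above the minimum at the reactant end of the path at B3LYP-D3(BJ)/def2-SVP in the gas phase came out 6.3 kcal/mol too low.

Next thing to check is the far side, close to the end of the stretch, again looking at the ring-closing bond. There, 96% into the stretch of the path in which the bonds change, the electronic energy at B3LYP-D3(BJ)/def2-SVP in the gas phase stands at 27.7 kcal/mol above the minimum at the reactant end of the path; C3-C8 is 1.71 Å long (bond order 0.82).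

Last question for these notes: does the change happen in one go or in parts? On the shape of the path: the blind forecast that the path would run in one stage holds: along the path the bonds change in one stage.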